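Which bonds have to be made and broken in `C=CC[N+:7](=[CH2:1])[O-:3].C[Se][CH:6]=[CH2:2]>>C=CC[N:7]1[CH2:1][C@H:6]([Se]C)[CH2:2][O:3]1`, and what does the calculation say about its two sides?

Start with the bonds: C1-C6 forms, O3-C2 forms, C1-N7 drops to a single bond, and C6-C2 drops to a single bond. As drawn, from left to right, this step is a 1,3-dipolar cycloaddition of a nitrone to an alkene. The left side has two molecules. The nitrone `C=CC[N+:7](=[CH2:1])[O-:3]` has its double bond between C1, a methylene end, and N7, with a positive formal charge on N7 and a negative one on O3. An allyl group stands on N7. The partner `[CH2:2]=[CH:6][Se]C` is methyl vinyl selenide, whose double bond runs between C6, which bears the methylseleno group, and C2, a methylene end. The right side has one molecule, the isoxazolidine `C=CC[N:7]1[CH2:1][C@H:6]([Se]C)[CH2:2][O:3]1`. Its five-membered ring closes through the two new bonds: of the two alkene carbons, C6 with its selenium group is joined to the nitrone's carbon C1, and the methylene end C2 is joined to the oxygen O3. In the product C6 is a stereocentre, drawn with one configuration, and the formal charges on N7 and O3 are gone.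

Geometries, harmonic frequencies and energies are all computed at B3LYP-D3(BJ)/def2-SVP in the gas phase; both reaction energies are taken between the separate, relaxed molecules of the two sides, the reactant side's energy being taken off the product side's; the class is one in which two molecules become one. For this step the calculation gives a reaction energy of -30.0 kcal/mol in electronic energy and of -25.7 kcal/mol with zero-point energy: its correction is +4.3 kcal/mol. Every vibration keeps some energy even at absolute zero, its zero-point energy; two molecules end as one, so free motion has turned into further vibrations, and the product side holds more zero-point energy. For the 22,029 computed steps of whatever class in which two molecules become one, the largest with 28 non-hydrogen atoms, the corrections have their median at +4.5 kcal/mol; +3.4 kcal/mol to +5.6 kcal/mol holds four in five; where no class is known, add 4.5 kcal/mol to the electronic reaction energy and keep a margin of 1.1 kcal/mol. That margin comes from the classes counted, most of them cycloadditions, and holds less often outside them. Set apart as this class, 494 counted steps show a median correction of +4.2 kcal/mol, with +3.6 kcal/mol to +4.7 kcal/mol for four in five; this step's own correction lies inside that range. To estimate the reaction energy with zero-point energy of a further step of this class, add 4.2 kcal/mol to its electronic reaction energy and allow 0.6 kcal/mol, as far as that range reaches from the median; the two margins come from how far the corrections scatter; the error of the level itself is in neither. Here the rule by the count of molecules yields -25.5 kcal/mol and the calculation -25.7 kcal/mol: a gap of 0.2 kcal/mol, inside that rule's margin of 1.1 kcal/mol. With the class's median instead, -30.0 kcal/mol plus 4.2 kcal/mol makes -25.8 kcal/mol, 0.1 kcal/mol away from the computed -25.7 kcal/mol, inside the class's margin of 0.6 kcal/mol; of the two the class's rule lands nearer.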